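Which bonds have to be made and broken in `[H]/N=[C:9](\[C:3](N)=[C:8](C)C)[NH2:2]>>[H]/N=[C:9]1\[C-:3](N)[C:8](C)(C)[NH2+:2]1`, and what barrier does the step carry?

The class of this step gathers steps that start from one molecule, drawn from a public data set and recomputed alike, in each of which, as here, a carbon-nitrogen bond forms and a carbon-carbon double bond becomes a single bond. The class takes in which changing bonds share an atom and leaves out all else in a structure; in size the members go up to 10 non-hydrogen atoms.

The bond to be made is C8-N2, and C3-C8 drops to a single bond; nothing is broken outright. The reactant is one open-chain amidine. C9 carries an imino group with its hydrogen, the amino nitrogen N2 with its two hydrogens, and C3. C3 bears a second amino group and a double bond to C8, and C8 carries two methyl groups. N2 and C8 are the two ends of the chain N2, C9, C3, C8, joined through C9 and C3. At the saddle point the reacting atoms form a ring of four atoms. The product holds a four-membered ring of C3, C8, N2 and C9, with the imino group outside it on C9. In that ring N2 bears two hydrogens and a formal positive charge, C8 is a saturated carbon with its two methyl groups, and C3 bears the amino group and a formal negative charge.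

On geometries from B3LYP-D3(BJ)/def2-SVP throughout: electronic energies in the gas phase, with barriers from the minimum at the reactant end of the path. From B3LYP/def2-SVP to B3LYP-D3(BJ)/def2-SVP this step's barrier goes from 63.6 kcal/mol to 63.7 kcal/mol: by +0.1 kcal/mol. Among the 96 steps of its class computed alike the median move is -0.4 kcal/mol; between -1.3 kcal/mol and +0.4 kcal/mol lie eight of ten: this step lies inside that span. The class's median move is small, -0.4 kcal/mol, so it is the allowance that counts; for a next step computed alike expect the barrier at B3LYP-D3(BJ)/def2-SVP within 0.9 kcal/mol of its barrier at B3LYP/def2-SVP plus the class's median: it held in eight of ten or more of these steps. This step's own barriers, 63.6 kcal/mol at B3LYP/def2-SVP and 63.7 kcal/mol at B3LYP-D3(BJ)/def2-SVP, differ by 0.1 kcal/mol; with the median added the sum reads 63.2 kcal/mol and misses by 0.5 kcal/mol: within the allowance; here the barrier at B3LYP/def2-SVP taken as it is lies nearer than the sum. This step is one of the 96 steps counted.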